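`CO[c:1]1[cH:4][cH:3]o[cH:2]1.COC[CH:9]=[O:5]`

I start with the bonds. C2-C9 forms. C3-O5 forms. These two new bonds tie the furan `COc1ccoc1` to the aldehyde `COCC=O`. I take the labels from `CO[c:1]1[cH:4][cH:3]o[cH:2]1.COC[CH:9]=[O:5]>>COC[C@@H:9]1[C@@H:2]2O[C@@H:3]([CH:4]=[C:1]2OC)[O:5]1`. C2 and C3 are the two ring carbons next to the furan oxygen. C9 and O5 are the carbonyl carbon and its oxygen.

Now the bonds inside the partners. C9-O5 drops to a single bond. C2-C1 drops to a single bond, and C4-C3 drops to a single bond as well. C1-C4 rises to a double bond. C1 keeps its methoxy group, and C9 keeps its methoxymethyl group. The product is the bicycle `COC[C@H:9]1[O:5][C@@H:3]2[CH:4]=[C:1](OC)[C@H:2]1O2`, with the old furan oxygen as a bridge from C2 to C3.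

At the saddle point the reacting atoms C2, C1, C4, C3, O5 and C9 form a ring of six atoms. The approach is exo.

Now I need a convention for the energies: unless something else is named, an energy here is an electronic energy at B3LYP-D3(BJ)/def2-SVP in the gas phase, and a barrier is counted from the separated molecules. The geometry's own level is B3LYP-D3(BJ)/def2-SVP; every other level is a single point on the structures optimised there.

How high is the barrier at the geometry's own level? The calculation finds a barrier in electronic energy above the separated molecules at B3LYP-D3(BJ)/def2-SVP in the gas phase that comes to 15.6 kcal/mol. And what does the step return? I note a reaction energy in electronic energy between the separate, relaxed molecules of the two sides at B3LYP-D3(BJ)/def2-SVP in the gas phase that comes to -3.0 kcal/mol.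

What remains when the dispersion term is left out? Then I have a barrier in electronic energy above the separated molecules at B3LYP/def2-SVP//B3LYP-D3(BJ)/def2-SVP in the gas phase that comes to 22.0 kcal/mol. Put as a difference, at B3LYP-D3(BJ)/def2-SVP, in electronic energy, the D3(BJ) dispersion term lowers the barrier, counted from the separated molecules, by 6.4 kcal/mol. The reaction energy there is a reaction energy in electronic energy between the separate, relaxed molecules of the two sides at B3LYP/def2-SVP//B3LYP-D3(BJ)/def2-SVP in the gas phase that comes to 2.6 kcal/mol.

Next I change the basis set only. That single point yields a barrier in electronic energy above the separated molecules at B3LYP-D3(BJ)/def2-TZVP//B3LYP-D3(BJ)/def2-SVP in the gas phase that comes to 18.9 kcal/mol. Set against B3LYP-D3(BJ)/def2-SVP, B3LYP-D3(BJ)/def2-TZVP//B3LYP-D3(BJ)/def2-SVP raises the barrier, counted from the separated molecules, by 3.3 kcal/mol, both in electronic energy in the gas phase. Alongside stands a reaction energy in electronic energy between the separate, relaxed molecules of the two sides at B3LYP-D3(BJ)/def2-TZVP//B3LYP-D3(BJ)/def2-SVP in the gas phase that comes to 1.3 kcal/mol.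

Now the other names, one at a time. I take down a barrier in electronic energy above the separated molecules at M06-2X/def2-TZVP//B3LYP-D3(BJ)/def2-SVP in the gas phase that comes to 18.8 kcal/mol. Set against B3LYP-D3(BJ)/def2-SVP, M06-2X/def2-TZVP//B3LYP-D3(BJ)/def2-SVP raises the barrier, counted from the separated molecules, by 3.2 kcal/mol, both in electronic energy in the gas phase. Its companion is a reaction energy in electronic energy between the separate, relaxed molecules of the two sides at M06-2X/def2-TZVP//B3LYP-D3(BJ)/def2-SVP in the gas phase that comes to -6.1 kcal/mol.

Two range-separated names are left. Set against B3LYP-D3(BJ)/def2-SVP, ωB97X-D/def2-TZVP//B3LYP-D3(BJ)/def2-SVP raises the barrier, counted from the separated molecules, by 4.0 kcal/mol, both in electronic energy in the gas phase. Set against B3LYP-D3(BJ)/def2-SVP, ωB97M-V/def2-TZVP//B3LYP-D3(BJ)/def2-SVP raises the barrier, counted from the separated molecules, by 1.7 kcal/mol, both in electronic energy in the gas phase.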